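The forecaster looked at `C[N+:6](=[CH2:4])[CH2-:1].C[C:7](C)=[CH:9]C1CC1>>C[N:6]1[CH2:4][C:7](C)(C)[C@@H:9](C2CC2)[CH2:1]1` and thought that the two forming bonds should not be alike. As drawn, from left to right, this step is a 1,3-dipolar cycloaddition of an azomethine ylide to an alkene. Partner A is `[CH2:4]=[N+:6]([CH2-:1])C`, which bears C1, C4 and N6, and partner B is `C[C:7](C)=[CH:9]C1CC1`, which bears C7 and C9.

As drawn, C1 and C4 are the two carbon ends of partner A. They are joined through N6, which also bears a methyl group, and they carry only hydrogens otherwise. In partner B, C7 bears two methyl groups, and C9 bears a cyclopropyl group and a hydrogen. C4-C7 forms, C1-C9 forms, and C7-C9 and C4-N6 each drop to a single bond. The product is a ring of five atoms: N6, C4, C7, C9 and C1.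

The forecaster judged partner A to be a small, electron-rich dipole with a high-lying occupied orbital. The forecaster judged partner B to be electron-rich too, since it carries no activating group. The forecaster reasoned that the frontier-orbital gap would be moderate, and that the main penalty in the barrier would come from the approach to C7. It reasoned that a fully substituted carbon should be hard to approach. The forecaster expected C9 to be the more accessible terminus, and it thought that the cyclopropyl group should favour advancement there through its bent bonds. C1-C9 should then be the shorter forming bond, and C4-C7 should be noticeably longer. The forecaster judged the step to be strongly exothermic, since a double bond and a delocalized dipole would give way to two strong single bonds and a closed ring. It concluded that the transition state should come early, with both forming bonds still long.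

The calculation begins at the saddle point. It locates a transition state with a single imaginary frequency of 319i cm-1, and the path has a single stage. How long are the two forming bonds there? The optimised structure has a C4-C7 distance of 2.47 Å at the transition state. The forecast of 2.48 Å for C4-C7 came out 0.01 Å too long, which counts as a hit. Across the other pair of atoms, the same structure has a C1-C9 distance of 2.47 Å. The forecast of 2.20 Å for C1-C9 came out 0.27 Å too short. For scale, the closed ring has a C4-C7 distance of 1.57 Å at the product end of the path and a C1-C9 distance of 1.56 Å. The motion across the saddle point can be divided as well: C4-C7 makes up 51% of the stretching of the two forming bonds in the imaginary mode, and C1-C9 makes up 49% of the stretching of the two forming bonds in the imaginary mode. Along the path C1-C9 and C4-C7 change together.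

A length is one measure of a bond, and the bond order is a second. Bond orders are Wiberg bond orders in the IAO basis and charges are IAO charges, at B3LYP-D3(BJ)/def2-SVP. The transition state has C4-C7 with a bond order of 0.25 at the transition state and C1-C9 with a bond order of 0.25. Inside partner A it has C4-N6 with a bond order of 1.32 and N6-C1 with a bond order of 1.33, and inside partner B it has C7-C9 with a bond order of 1.58. The electrons can be followed between the molecules too: partner A has given up 0.12 e of charge at the transition state, and partner B has taken up 0.12 e of charge at the transition state.

What remains for the geometry is the distance covered on the way to the product. C4-C7 has covered 26% of the way to its product bond order at the transition state, and C1-C9 has covered 26% of the way to its product bond order. The two forming bonds have made 26% of their change in bond order on average, with a synchronicity of 0.99 at the transition state. At the transition state, C1-C9 and C4-C7 are about equally far along. The blind forecast that the transition state would be early holds: the transition state is early.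

The remaining question concerns energy. Unless something else is named, an energy here is an electronic energy at PBE0-D3(BJ)/def2-TZVP on geometries from B3LYP-D3(BJ)/def2-SVP in the gas phase and a barrier is counted from the separated molecules. For the whole step, the balance is a -69.4 kcal/mol reaction energy between the separate, relaxed molecules of the two sides, in electronic energy at PBE0-D3(BJ)/def2-TZVP//B3LYP-D3(BJ)/def2-SVP in the gas phase. To reach the transition state, the two molecules face a barrier of 3.2 kcal/mol above the separated molecules, in electronic energy at PBE0-D3(BJ)/def2-TZVP//B3LYP-D3(BJ)/def2-SVP in the gas phase. The blind forecast of 12.5 kcal/mol for the barrier in electronic energy above the separated molecules at PBE0-D3(BJ)/def2-TZVP//B3LYP-D3(BJ)/def2-SVP in the gas phase came out 9.3 kcal/mol too high.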